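Start with the groups on and next to the reacting atoms, which you can read straight off the drawing: `O=C1CC[N+:5](=[CH2:1])[N-:3]1.c1cncc(C[C:2]#[CH:9])c1>>O=C1CC[N:5]2[CH2:1][CH:9]=[C:2](Cc3cccnc3)[N:3]12`. As drawn, from left to right, this step is a 1,3-dipolar cycloaddition of an azomethine imine to an alkyne.

What is the first reactant? It is a five-membered ring made of two adjacent nitrogens, two methylene carbons and a carbonyl carbon. N5 carries the formal positive charge and a double bond to C1, an exocyclic methylene carbon with two hydrogens. N3 carries the formal negative charge, and its neighbours are N5 and the carbonyl carbon of the ring. And the partner? It is a terminal alkyne: C9 bears one hydrogen, and C2 bears a methylene group that links it to a pyridine ring, at a ring carbon one atom removed from the ring nitrogen.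

Now read the product side. What is new there? Two bonds form: C1-C9 joins the methylene end of the azomethine imine to the alkyne carbon with the hydrogen, and N3-C2 joins the negatively charged nitrogen to the alkyne carbon with the pyridine-bearing methylene group. Which bonds are gone? None disappears outright: C1-N5 drops to a single bond, and C9-C2, a triple bond in the alkyne, is a double bond in the product. The product is one neutral bicyclic molecule, with two five-membered rings sharing the bond between the two nitrogens. Its new ring runs N5, C1, C9, C2 and N3, and the pyridine-bearing methylene group now stands on C2, right beside N3.

The geometries come from B3LYP-D3(BJ)/def2-SVP and stay the same at both levels; reaction energies are differences between the separate, relaxed molecules of the two sides; the energies are electronic, in the gas phase. At B3LYP/def2-SVP this step's reaction energy is -57.3 kcal/mol; at B3LYP-D3(BJ)/def2-SVP it is -65.8 kcal/mol, a shift of -8.5 kcal/mol. Within the class, over 448 counted steps, the shift has its median at -8.1 kcal/mol; -9.6 kcal/mol to -6.9 kcal/mol holds eight of ten; this step, one of those counted, lies inside that span. Given a further step of the class, its reaction energy at B3LYP/def2-SVP less 8.1 kcal/mol stands for the one at B3LYP-D3(BJ)/def2-SVP, give or take 1.5 kcal/mol (how far that span reaches from its median); that margin is on the change of level alone. This step by the rule: -57.3 kcal/mol less 8.1 kcal/mol comes to -65.4 kcal/mol, where B3LYP-D3(BJ)/def2-SVP gives -65.8 kcal/mol, a gap of 0.4 kcal/mol, inside the margin; if the 8.1 kcal/mol is left out, the gap comes to 8.5 kcal/mol. For steps much like this one the more reliable ωB97M-V/def2-TZVP puts the reaction energy about 3 kcal/mol higher than B3LYP-D3(BJ)/def2-SVP does, which would make it about -63 kcal/mol for this step.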